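Reading the drawing `COC(=O)C[CH2:4][S:2][S@:3](C(C)(C)C)=[O:5]>>COC(=O)C[CH:4]=[S:2].CC(C)(C)[S:3][OH:5]`, a tert-butyl group sits on S3 and a methylene bearing the methyl ester sits on C4. The step drawn here, read from left to right, is a syn elimination of a thiosulfinate over five centres, giving a thiocarbonyl compound and a sulfenic acid. The left side is one molecule, `COC(=O)C[CH2:4][S:2][S@@:3](=[O:5])C(C)(C)C`: a chain runs from the methyl ester through two carbons to S2 and on to S3, which bears O5 as a sulfinyl oxygen. S3 is a stereocentre on this side, as the drawing marks it. The right side is two molecules. One, `COC(=O)C[CH:4]=[S:2]`, is the methyl ester with a thiocarbonyl end at C4, and S2 is now bound to C4 alone. The other, `CC(C)(C)[S:3][OH:5]`, is the sulfenic acid, with S3 between the tert-butyl group and O5, and the former H4 on O5. S3 has two neighbours on this side and carries no stereo mark. New on the product side is H4-O5. Gone are H4-C4 and S2-S3, and S2 and S3 stand in separate molecules. C4-S2 rises to a double bond, and S3-O5 drops to a single bond. Both ends of the new H4-O5 bond lie in the one reactant molecule, with C4, S2 and S3 between them. These five atoms form the ring of the transition state. A single level serves throughout, B3LYP-D3(BJ)/def2-SVP in the gas phase, for geometries and harmonic frequencies too; each reaction energy is the difference between the separate, relaxed molecules of the two sides: what the product side has, less what the reactant side has; throughout this class one molecule becomes two; each species counts as an ideal gas at 1 atm, 298.15 K; what is called the entropy term is minus the temperature times the change of entropy: plus where entropy is lost, minus where it is gained. This step's reaction energy is 20.3 kcal/mol in electronic energy and 4.1 kcal/mol in free energy: a correction of -16.2 kcal/mol. By itself the entropy term is -14.0 kcal/mol: each of the two products has translation and rotation of its own, where the one reactant had a single share; the remaining -2.2 kcal/mol of the correction comes from zero-point energy and thermal enthalpy. For the 8,900 computed steps of whatever class in which one molecule becomes two, the largest with 27 non-hydrogen atoms, the median correction is -15.2 kcal/mol, four in five from -17.1 kcal/mol to -13.4 kcal/mol; for a similar step of a class not counted here the rule by the count of molecules says: take 15.2 kcal/mol off its electronic reaction energy; margin 1.9 kcal/mol. That margin comes from the steps counted, most of which lose a small molecule, and does not hold for every class: many steps that split a molecule take off about 18 kcal/mol. For the 96 steps counted in this class alone the correction has a median of -14.2 kcal/mol and spans -15.5 kcal/mol to -13.5 kcal/mol in four cases of five; this step's own correction lies under that range. With the class known, take 14.2 kcal/mol off a further step's electronic reaction energy to get the one in free energy, with a margin of 1.3 kcal/mol (how far that range reaches from its median: at least four in five of the counted steps stay within that margin); the two margins come from how far the corrections scatter; the error of the level itself is in neither. The rule by the count of molecules, worked on this step, gives 5.1 kcal/mol where the calculation has 4.1 kcal/mol: 1.0 kcal/mol apart, inside that rule's margin of 1.9 kcal/mol. With the class known, 20.3 kcal/mol less 14.2 kcal/mol comes to 6.1 kcal/mol, which leaves 2.0 kcal/mol to the computed 4.1 kcal/mol, outside the class's margin of 1.3 kcal/mol; here the rule by the count of molecules comes nearer.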